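The bonds to be made and broken stand in the labels of this reaction: `COC[S:3]C.Fc1c(F)c(F)c([C:4](=[O:5])[O:7][OH:2])c(F)c1F>>COC[S@@:3](C)=[O:2].Fc1c(F)c(F)c([C:4]([OH:5])=[O:7])c(F)c1F`. The step drawn here, read from left to right, is an oxidation of a sulfide or thiophene at sulfur by a peracid.

Six atoms take part: S3 on the sulfide, and C4, O5, O7, O2 and its hydrogen H2 on the peracid. Two bonds form and two break, and two further bonds change their order. S3-O2 forms and O2-O7 breaks, which passes O2 from the peracid to the sulfur. H2-O5 forms and O2-H2 breaks, which passes H2 from O2 to the carbonyl oxygen O5. O7-C4 rises to a double bond, and C4-O5 drops to a single bond.

The sulfide is a short open chain. S3 carries two carbon groups: a methyl group and a methoxymethyl group, whose methylene carbon stands between S3 and the ether oxygen. The peracid has a benzene ring of six carbons. Five of them carry fluorine, and the sixth carries C4. C4 bears O5 by a double bond and O7 by a single bond; O7 is joined to O2, and O2 carries H2. The reacting end of this molecule is therefore a chain of C4, O7, O2 and H2, with O5 on C4 as a side branch.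

The ring, its fluorines, the methyl group and the methoxymethyl group stay as drawn on both sides of the arrow. The products are a sulfoxide, in which S3 bears O2 beside its two carbon groups and is drawn with one definite configuration, and pentafluorobenzoic acid, in which C4 bears the new hydroxyl group on O5 and the carbonyl oxygen is now O7.

Counted from the separated molecules; in this class two molecules meet at the saddle point; all at B3LYP-D3(BJ)/def2-SVP, geometries and harmonic frequencies too, as ideal gases at 298.15 K and 1 atm each. Added here are the changes in zero-point energy and thermal enthalpy and the entropy term, which is minus the temperature times the change in entropy. 2.4 kcal/mol in electronic energy, 12.1 kcal/mol in free energy: a correction of +9.7 kcal/mol. Two molecules become one unit at the saddle point, so free motion turns into vibration: the entropy term alone comes to +9.8 kcal/mol. 69 reactions counted for the class: a median correction of +10.5 kcal/mol, four in five between +9.8 kcal/mol and +11.9 kcal/mol; here it lies under that range. Among these reactions a correction of +10.5 kcal/mol brought the electronic barrier to the one in free energy, within a margin of 1.4 kcal/mol, in at least four cases in five. Here: 2.4 kcal/mol plus 10.5 kcal/mol makes 12.9 kcal/mol, against 12.1 kcal/mol computed: 0.8 kcal/mol apart, inside the margin; the margin is the longer of that range's two sides from the median, so a reaction beyond the end nearer the median can still lie inside it.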